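`COC(=O)c1cccc[c:3]1[O:6][C:4](C)=[S:8]>>COC(=O)c1cccc[c:3]1[S:8][C:4](C)=[O:6]`

`C[C:4](=[S:8])[O:6][c:3]1ccccc1Oc1ccccc1>>C[C:4]([S:8][c:3]1ccccc1Oc1ccccc1)=[O:6]`

As drawn, from left to right, either reaction is a 1,3 shift of an aryl group from oxygen to sulfur in O-aryl thiono compounds.

The methoxycarbonyl member and the phenoxy member share one reacting unit: the benzene ring carbon C3 carries the oxygen O6, and O6 is joined to the thiocarbonyl carbon C4, which bears a methyl group and a double bond to the sulfur S8. Each reactant is an ester of a substituted phenol, with the thioacetyl unit attached through O6. In both reactions C3-S8 forms and C3-O6 breaks. O6-C4 rises to a double bond, and C4-S8 drops to a single bond. C4 keeps its methyl group. The one group that differs stands on the ring carbon directly next to C3, an atom at which no bond forms or breaks. In the methoxycarbonyl member this ring carbon bears a methyl ester, attached through its carbonyl carbon. In the phenoxy member it bears a second benzene ring, attached through an ether oxygen. Either group is therefore ortho to the reacting carbon, and no bond inside it forms or breaks. Each product is a thioester with an acetyl group on S8, and S8 is bonded to the ring at C3. The product of the methoxycarbonyl member is also a methyl benzoate, and that of the phenoxy member is also a diaryl ether.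

The geometries come from B3LYP-D3(BJ)/def2-SVP for both levels; for either member a barrier is the height above the reactant at its lowest located minimum; the kind of energy and the medium stay the same throughout: electronic energy, in the gas phase; no lower barrier is named where the two lie within 1.0 kcal/mol. At B3LYP-D3(BJ)/def2-SVP one finds a barrier of 39.2 kcal/mol for the methoxycarbonyl member and of 41.9 kcal/mol for the phenoxy member; the methoxycarbonyl member's is the lower by 2.7 kcal/mol. At ωB97M-V/def2-TZVP the calculation gives 40.5 kcal/mol for the methoxycarbonyl member and 44.1 kcal/mol for the phenoxy member: the methoxycarbonyl member has the lower barrier, by 3.6 kcal/mol. The change from B3LYP-D3(BJ)/def2-SVP to ωB97M-V/def2-TZVP moves the methoxycarbonyl member's barrier by +1.3 kcal/mol and the phenoxy member's by +2.2 kcal/mol; the phenoxy member's barrier less the methoxycarbonyl member's makes a gap of +2.7 kcal/mol before the change and of +3.6 kcal/mol after, a move of 0.9 kcal/mol. Across 43 counted pairs of 48 reactions in this class, the median size of a barrier's move is 1.8 kcal/mol, that of a gap's move 0.2 kcal/mol; 0.5 kcal/mol or less is the move of eight gaps in ten; 13 of the pairs have a gap that is called at B3LYP-D3(BJ)/def2-SVP: at ωB97M-V/def2-TZVP the order is kept in 13 of these, turned round in none and too close to call in none; this pair is one of those counted. Should a further pair of this class come up, the gap at ωB97M-V/def2-TZVP is estimated as the gap at B3LYP-D3(BJ)/def2-SVP, plus or minus 0.5 kcal/mol in eight cases of ten; against a gap's 0.2 kcal/mol, a barrier's own median move is 1.8 kcal/mol: twice as much or more; how true either level is lies outside these numbers. Here the gap moves by 0.9 kcal/mol, which is beyond the allowance of 0.5 kcal/mol; the pair's order holds: the methoxycarbonyl member has the lower barrier at B3LYP-D3(BJ)/def2-SVP and at ωB97M-V/def2-TZVP.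

How often such an estimate holds was counted on some computed cases of the class; for further cases it may hold less often.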